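An aryl group on a five-membered ring and a fused ring system across the moving bond sit beside the axis in both `c1c(NC(Nc2cc[c:5](-[c:1]3n(n[cH:8][c:2]3-[c:4]3[cH:6]cnc4[c:9]3[cH:3]c[nH]4)CC)cc2)=O)cccc1` (molecule A) and `c1(OC)c(OC)c(c[c:11](-[c:17]2cs[cH:12][c:16]2-[c:13]2[c:14]3c(cc[cH:10]2)nccc3)c1)OC` (molecule B). The step, each time, is a biaryl-type turn through the plane. Both axes join a carbon of a five-membered ring to a carbon of a six-membered ring, and that six-membered ring belongs to a fused system of two rings. The differences lie in the rings themselves: molecule A has a pyrazole with an ethyl group on the nitrogen bonded to C1, whereas molecule B has a thiophene with one sulfur atom. At the other end of the axis, molecule A has a pyridine ring fused to a five-membered pyrrole, whereas molecule B has the carbocyclic ring of a quinoline, fused to a six-membered pyridine. The neural network potential OrbMol v2 supplied both energies and geometries. Next to the axis of molecule A, C1 bears an aryl ring, C8 bears a hydrogen, C9 belongs to a fused ring and C6 bears a hydrogen. The fused ring of molecule A presents its pyrrole carbon bearing H3 on the far side of C9. Going through the plane brings C9 of molecule A past C8 and C6 past C1; where C9 of molecule A passes C8, the nearest approach is H3···H8 at 1.95 Å. The angle between the two ring planes of molecule A is about 40° in the form it leaves, 2° at the saddle and about 40° in the form it reaches. The aryl ring on C1 is a phenyl ring carrying a urea chain at the position opposite C5, and that chain ends in a second phenyl ring. The group joined through C1-C5 of molecule A turns as well. The potential approximates ωB97M-V/def2-TZVPD. Next to the axis of molecule B, C17 bears an aryl ring, C12 bears a hydrogen, C14 belongs to a fused ring and C10 bears a hydrogen. The aryl ring on C17 is a phenyl ring carrying three methoxy groups. At the transition state C17 of molecule B faces C10 and C12 faces C14; at the transition state, where C17 of molecule B meets C10, C11···H10 is down to 2.17 Å. The twist about C16-C13 of molecule B reads 6° at the saddle, against about 75° in the form it leaves and about 70° in the form it reaches. A turn about C11-C17 of molecule B comes with the motion. Gas-phase electronic energy is meant, counted from the first minimum. The profiles contain a climb of 2.7 kcal/mol to the saddle point for molecule A and a saddle point 14.9 kcal/mol above the start for molecule B. A single starting conformer stands behind each barrier. The end of molecule A lies at 0.3 kcal/mol against the start, which counts as level. A single way over the top was computed in each molecule, and more may exist. The end of molecule B lies at 0.0 kcal/mol against the start, which counts as level. Molecule A passes over a barrier 12.2 kcal/mol lower than that of molecule B. Pyrazole and thiophene, pyridine and carbocyclic rings, and the urea-bearing and methoxy-bearing aryl groups all stand on opposite sides of this comparison. These are different molecules, so a gap in barrier need not come from the axis alone.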